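In `COC(=O)[C@@:7]12[C@H](OC)[C@H](C)[C@@H:9]([CH:5]=[CH:1]1)[O:6][C:4]2=O>>COC(=O)[C:7]1=[CH:1][CH:5]=[CH:9][C@@H](C)[C@H]1OC.O=[C:4]=[O:6]`, the reactant carries a methyl ester group on C7, a quaternary carbon whose four neighbours are the ester carbon, C1, C4 and a ring carbon bearing a methoxy group and a hydrogen. That ring carbon is bonded to another, which bears a methyl group and a hydrogen and is the neighbour of C9. C9 carries one hydrogen and is joined to C5 and O6. C1 and C5 each bear one hydrogen and are linked by a double bond. C4 is a carbonyl carbon whose two single bonds go to C7 and O6, and this link of two atoms joins C7 to C9. In the reaction, C7-C4 and C9-O6 break, and the link leaves as carbon dioxide, in which O6-C4 rises to a double bond. In the ring, C7-C1 rises to a double bond, C5-C9 rises to a double bond, and C1-C5 drops to a single bond. C7 and C9 are now doubly bonded ring carbons with three neighbours each. The six-membered carbon ring of the product holds two double bonds where the ring of the reactant held one. Of this reaction's class 42 reactions are computed by us and summarised on a card (the numbers of one class's reactions, counted together); each is, as drawn, a retro-Diels-Alder loss of carbon dioxide from the bicyclic adduct of a 2-pyrone and an alkene; they all start from the adduct of a 2-pyrone and a 1,2-disubstituted alkene. Measured from the minimum at the reactant end of the path, every barrier here is an electronic energy at ωB97M-V/def2-TZVP//B3LYP-D3(BJ)/def2-SVP in the gas phase. Half of the card's barriers lie under 38.3 kcal/mol, half over it; the middle eight tenths reach from 35.5 kcal/mol to 39.2 kcal/mol. For a member left out, the estimate by the others' median lies 1.2 kcal/mol from its calculated barrier on the mean; it comes within two kcal/mol for 76% of the members. Made without this reaction, the estimate is 38.3 kcal/mol. 35.4 kcal/mol is the barrier from this reaction's own calculation. This reaction's barrier falls at the lower edge of the span of eight of ten of the card's barriers, within 0.1 kcal/mol of that end. The estimate came out 2.9 kcal/mol too high, a miss larger than the card's mean error of 1.2 kcal/mol. At the saddle point, eight of ten of the card's reactions show C7-C4 at 1.77 Å to 1.89 Å; estimate 1.79 Å, calculation 1.88 Å; eight of ten of the card's reactions show C9-O6 at 2.08 Å to 2.22 Å; estimate 2.18 Å, calculation 2.06 Å.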